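A: The forecaster thought at once of a fragmentation on seeing `[O:3]=[C:5]1[O:9][CH2:4][O:2][CH2:8]1` beside `[O:3]1[C:5](=[O:9])[CH2:8]1` and `[O:2]=[CH2:4]`. It pictured the carbonyl oxygen O3 swinging round to attack C8 from behind as O2 departs.

B: What do the drawings alone say?

A: The reactant is a five-membered ring with a carbonyl group outside it. C8-O2 breaks and C4-O9 breaks. O3-C8 forms, and it closes the three-membered ring of the lactone. O2 and C4 go into the other product.

B: How did the forecaster arrive at a barrier?

A: The forecaster reasoned that the small ring would be costly to make. It expected the barrier to stand above that cost. The forecaster argued that the displacement at C8 would need a tight geometry. It reasoned that two sigma bonds would be given up for one weak sigma bond and one pi bond. The forecaster assumed that the zero-point correction would take a little off.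

B: And the look of the transition state?

A: The forecaster expected it to resemble the products. C4-O9 should by then be largely broken. The forecaster pictured C8 as handed between the leaving O2 and the incoming O3, and it thought that C8-O2 would be strongly stretched. For O3-C8 it reasoned that the angle at C5 would be compressed while the ring would not be closed. The forecaster thought the lactone rather open in character, so it expected this bond to be long there.

B: Then the calculation.

Bond orders (Wiberg, IAO basis) and IAO charges are ours, at B3LYP-D3(BJ)/def2-SVP on the geometries of the data set of Grambow, Pattanaik and Green, as is any energy named at that level. The saddle point and the energies at B97-D3/def2-mSVP are that set's own: electronic energies with zero-point energy in the gas phase, each side as the set optimised it, the molecules of a side together as one complex. The set checked that the motion of the imaginary mode fits the bonds that change, and it reports no path followed down from the saddle point.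

A: The reacting atoms form a ring of six atoms at the saddle point, which has a single imaginary frequency of 363i cm-1. For the new bond the optimised structure has O3-C8 measuring 1.97 Å at the transition state, against O3-C8 measuring 1.55 Å in the products' complex. On that distance: the blind forecast of 1.95 Å for O3-C8 at the transition state came out 0.02 Å too short, which counts as a hit.

B: What about the bond from C8 to the leaving oxygen?

A: Set the two pictures side by side and you find C8-O2 measuring 1.42 Å in the reactant and C8-O2 measuring 2.00 Å at the transition state. The forecast of 2.05 Å for C8-O2 came out 0.05 Å too long, which counts as a hit.

B: How do the two contacts at C8 compare?

A: O3-C8 at the transition state, 1.97 Å, and C8-O2, 2.00 Å, are about the same. The third bond shows C4-O9 measuring 1.44 Å in the reactant and C4-O9 measuring 2.43 Å at the transition state.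

B: Lengths are one gauge. What do the bond orders say?

A: Bond by bond: O3-C8 stands at 50% of its change in bond order, C8-O2 stands at 67% of its change in bond order, and C4-O9 stands at 88% of its change in bond order. On average the three forming and breaking bonds stand at 68% of their change in bond order. The carboxyl unit has a bond order of 1.61 for C5-O9 and a bond order of 1.36 for O3-C5, and the departing carbonyl has a bond order of 1.76 for O2-C4.

B: Where does that place the saddle point between the two sides?

A: As to its character, the blind forecast that the transition state would be late holds: this is a late transition state.

B: Do the charges change?

A: On the ring oxygen the calculation finds -0.34 e on O9 in the reactant and -0.48 e on O9 at the transition state. O3 carries -0.41 e on O3 in the reactant and -0.44 e on O3 at the transition state.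

B: Now the energies. How do the two sides stand?

A: The step comes with a 34.9 kcal/mol reaction energy. The way back has a reverse barrier above the products' complex that comes to 9.5 kcal/mol.

B: And the forward climb?

A: The data set has a barrier of 44.4 kcal/mol above the reactant. Regarding this height, the blind forecast of 75.0 kcal/mol for the barrier came out 30.6 kcal/mol too high.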